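`C=[C:2]([C:8](C)=O)/[CH:9]=[CH:3]\O`

A: C8-C3 has to form and C8-C2 has to break in `C=[C:2]([C:8](C)=O)/[CH:9]=[CH:3]\O>>C=[C:2]=[CH:9][C@@H:3](O)[C:8](C)=O`.

B: Name what C8 carries.

A: C8 is the carbonyl carbon of the acetyl group. It holds its methyl group and its oxygen on both sides of the arrow, and it is bonded to C2 on the left and to C3 on the right.

B: Then give me the neighbours of C2 and C3.

A: C2 carries a methylene end through a double bond, and that double bond stays in place. C3 carries the hydroxyl group on both sides of the arrow. C9 stands between them, joined to each on both sides.

B: Then the bonds at C9 have to change as well.

A: They do. C2-C9 rises to a double bond and C3-C9 drops to a single bond. On the right C2 is the middle carbon of an allene, with double bonds to its methylene end and to C9. C3 has become a stereocentre, bearing hydrogen, the hydroxyl group, C9 and C8.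

B: Count the reacting atoms for me.

A: C8, C2, C9 and C3 make a ring of four atoms at the transition state.

B: State the terms for the numbers.

A: Barriers are counted from the minimum at the reactant end of the path; unless something else is named they are given in electronic energy, in the gas phase, at B3LYP-D3(BJ)/def2-SVP. Also, by bond order is meant the Wiberg bond order in the IAO basis, by charge the IAO charge.

B: Take me along the path.

A: Watch C8, with C3 on one side and C2 on the other: at 26% of the stretch of the path in which the bonds change the electronic energy at B3LYP-D3(BJ)/def2-SVP in the gas phase is 56.1 kcal/mol above the minimum at the reactant end of the path, with C8-C3 at 2.35 Å (bond order 0.07), C8-C2 at 1.59 Å (0.91).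

B: How high is the barrier?

A: The calculation finds a barrier in electronic energy above the minimum at the reactant end of the path at B3LYP-D3(BJ)/def2-SVP in the gas phase that comes to 92.6 kcal/mol. Beside it stands a barrier in electronic energy above the minimum at the reactant end of the path at ωB97M-V/def2-TZVP//B3LYP-D3(BJ)/def2-SVP in the gas phase that comes to 93.9 kcal/mol.

B: Where does the transition state lie?

A: The transition state comes at 56% of the stretch of the path in which the bonds change. Judged by how far the bond changes have come at the transition state, 47% on average (under 40% early, over 60% late), the transition state is central; the per cent of the stretch says where it lies on the way, which is another measure. Along the path the bonds change in one stage.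

B: What do C8-C3 and C8-C2 look like there?

A: At 56% of the stretch of the path in which the bonds change the electronic energy at B3LYP-D3(BJ)/def2-SVP in the gas phase is 92.6 kcal/mol above the minimum at the reactant end of the path, with C8-C3 at 2.07 Å (bond order 0.43), C8-C2 at 1.83 Å (0.55).

B: Follow C8 on towards C3.

A: Look again at C8-C3 and C8-C2: at 98% of that stretch the energy is 44.0 kcal/mol, with C8-C3 at 1.65 Å (bond order 0.87), C8-C2 at 2.31 Å (0.05). The point at 98% of that stretch is not the path's end: its energy stands 16.8 kcal/mol above the minimum at the product end of the path. The step has a 27.2 kcal/mol reaction energy in electronic energy between the minima at the two ends of the path at B3LYP-D3(BJ)/def2-SVP in the gas phase. For steps much like this one the more reliable ωB97M-V/def2-TZVP puts the reaction energy about 5 kcal/mol lower than B3LYP-D3(BJ)/def2-SVP does, which would make it about +22 kcal/mol for this step.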